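Question: which bonds change in this step, and what margin does its barrier call for on a further step of its class?

As drawn, `O=[S@@:4](c1ccccc1F)[O:1][CH2:7][C:5]#[CH:2]>>O=[S@:4](c1ccccc1F)([CH:2]=[C:5]=[CH2:7])=[O:1]` has S4 bearing a doubly bonded oxygen, the singly bonded O1 and a phenyl ring with fluorine ortho to sulfur, while O1 bears the methylene carbon C7, which is joined to the alkyne carbon C5; C5 is triple-bonded to C2, the alkyne end with one hydrogen. The step drawn here, read from left to right, is a [2,3] rearrangement of a propargyl sulfinate to an allenyl sulfone. The reactant is a sulfinate ester. In the product, S4 bears two doubly bonded oxygens, the fluorinated phenyl ring and C2, and the chain C2, C5, C7 is an allene with C7 as its methylene end. The new bond C2-S4 forms at the alkyne end, and C7-O1 breaks. O1-S4 rises to a double bond, and C5-C7 rises to a double bond. C2-C5 is drawn triple in the reactant and double in the product. At the saddle point the reacting atoms form a ring of five atoms: S4, O1, C7, C5 and C2.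

The zero of every barrier is the reactant at its lowest located minimum; one level serves throughout, B3LYP-D3(BJ)/def2-SVP, and the energies are electronic; a solvent model enters by single points alone, on the geometries optimised in the gas phase. This step's barrier is 35.6 kcal/mol in the gas phase and 33.3 kcal/mol in a conductor-like polarizable continuum model of acetonitrile: a change of -2.3 kcal/mol. Looking at all 79 counted steps of this class, the median shift of the barrier is -1.9 kcal/mol; eight of ten lie between -3.1 kcal/mol and -1.3 kcal/mol; this step, itself counted, lies within that span. For a further step that belongs to this class, its barrier in the gas phase less 1.9 kcal/mol stands for the one in the conductor-like model of acetonitrile; the margin on that is 1.2 kcal/mol, the span's greatest distance from the median; no error of a continuum model is in that margin, only the spread of the shift; more than half of the median shift is margin here (1.2 kcal/mol of 1.9 kcal/mol): the direction carries to a further step, the size much less so. Taking this step as the case, 35.6 kcal/mol less 1.9 kcal/mol is 33.7 kcal/mol; in the conductor-like model of acetonitrile the calculation finds 33.3 kcal/mol, and that leaves 0.4 kcal/mol, inside the margin; with nothing taken off the gap would be 2.3 kcal/mol.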